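Start at the reactant end of the path, where every bond is still as drawn on the left of the arrow: `CC(=O)[C:3]#[N+:8][O-:6].CC(=O)[C:9](C)=[CH2:5]>>CC(=O)[C:3]1=[N:8][O:6][CH2:5][C@:9]1(C)C(C)=O`. As drawn, from left to right, this step is a 1,3-dipolar cycloaddition of a nitrile oxide to an alkene.

The nitrile oxide `CC(=O)[C:3]#[N+:8][O-:6]` is a chain of three atoms: C3 is triple-bonded to N8, N8 is singly bonded to O6, and the drawing puts a formal plus on N8 and a formal minus on O6. C3 carries an acetyl group, so a ketone carbonyl sits directly on the carbon end of the chain. N8 and O6 bear no other substituent.

The alkene `CC(=O)[C:9](C)=[CH2:5]` has its double bond between C9 and C5. C5 is a plain methylene end with two hydrogens. C9 is the substituted end: it carries a methyl group and an acetyl group, and no hydrogen. Each molecule therefore brings a ketone carbonyl directly onto a reacting carbon, C3 in the one and C9 in the other.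

Now the bookkeeping, as any chemist does it from the drawing. Two bonds form. C3-C9 is a new bond, joining the carbon end of the nitrile oxide to the substituted alkene carbon. O6-C5 is a new bond, joining the oxygen end to the methylene end. C3-N8 drops to a double bond. C9-C5 drops to a single bond. Between N8 and O6 the drawing keeps a single line on both sides, and the formal charges are gone from the product.

The two new bonds close the ring of the product `CC(=O)[C:3]1=[N:8][O:6][CH2:5][C@:9]1(C)C(C)=O`, which runs through C3, N8, O6, C5 and C9. That ring has five atoms. In the product, C3 is a ring carbon double-bonded to N8 and still carrying its acetyl group. C5 is a ring methylene between O6 and C9. C9 is now a quaternary ring carbon with four carbon neighbours: C3, C5, the methyl carbon and the acetyl carbon. The two acetyl groups and the methyl group come through the step as drawn.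

At the saddle point on the path between the two ends, the reacting atoms C3, N8, O6, C5 and C9 form a ring of five atoms.

Energies are electronic, at B3LYP-D3(BJ)/def2-SVP in the gas phase, counted from the complex of the two partners; how far a bond has come means the share made of its change in Wiberg bond order between the path's two ends. 15.3 kcal/mol is the barrier, -35.0 kcal/mol the reaction energy. The saddle point in numbers: C3-C9 2.26 Å (bond order 0.26) and O6-C5 2.31 Å (bond order 0.22). On the mean the two forming bonds have come 26% of their way at the saddle point; the 1,461 steps of its class computed alike show a median of 26%, eight of ten between 21% and 31%: this step lies inside that span. Halved at the median of their reaction energies, -34.6 kcal/mol, these steps show a median of 24% at the saddle points of the more downhill half and of 29% in the other half: in this class the bonds have come less far at the saddle points of the more downhill steps; this step is of the more downhill half. Three classes, computed alike and ordered by their median reaction energies, each with that median and, behind it, the median of how far the bonds have come at its saddle points: this step's own class, 1,461 steps: -34.6 kcal/mol, 26%; 195 steps of the kind a rearrangement of an isocyanide to a nitrile: -19.3 kcal/mol, 61%; 210 steps of the kind an electrocyclic ring opening of a cyclobutene: -9.5 kcal/mol, 45%. In this step's class the bonds have come within 5 points of the class's median in eight of ten or more of the steps: so much to allow for on a next step of the class; less far the more downhill that next step is. For steps of this kind the more reliable ωB97M-V/def2-TZVP puts the reaction energy about 10 kcal/mol lower than B3LYP-D3(BJ)/def2-SVP does, which would make it about -45 kcal/mol for this step. At ωB97M-V/def2-TZVP the median reaction energy for this step's class would be about -45 kcal/mol in place of -34.6 kcal/mol.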